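The first thought on seeing these structures concerned charge: `c1(C(=O)NCc2ccc(F)cc2)c(O)c(nc([C@@H]2[N:4](C)CCC2)n1)O.c1cc(ccc1[CH2:7][Br:2])F>>C[N@+:4]1([CH2:7]c2ccc(F)cc2)CCC[C@@H]1c1nc(O)c(O)c(C(=O)NCc2ccc(F)cc2)n1.[Br-:2]`. What happens here is a substitution of halide by a tertiary amine.

The forecaster reasoned that nothing would stabilise the developing separation of charge, and that this should raise the barrier. What might ease the step? The forecaster argued that the aromatic ring would stabilise the nearly planar C7 and its partial positive charge. It thought that bromide would be a good leaving group, and that both partners should stay relatively far from C7.

And the nitrogen? The forecaster judged that the methyl group on N4 and the pyrimidine substituent on the adjacent carbon would hinder the attack. It reasoned that this electron-poor ring should also draw density from N4, which would raise the barrier slightly and keep the forming bond somewhat long.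

Could anything else in the substrate offset this? The forecaster thought that the hydroxyl groups and the amide hydrogen might help by reaching the departing bromide, but it assumed that the geometry of back-side attack would limit that contact. The forecaster concluded with one figure for the barrier and one for each changing bond at the saddle point.

What stands behind the numbers must be known before any of them is trusted. The neural network potential OrbMol v2 supplied the energies and structures. For the energies, numbers mean gas-phase electronic energy, measured from the two partners' complex, save where noted.

How high, then, is the climb? The calculation puts the step at a barrier of 17.2 kcal/mol. The blind guess of 21.0 kcal/mol for the barrier came out 3.8 kcal/mol too high. The path was followed from one initial conformer.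

Next comes the bond that breaks, and here the measures need defining. GFN2-xTB yielded the Wiberg bond orders and the charges. The optimised structures give C7-Br2 measuring 1.97 Å at the reactant end of the path and C7-Br2 measuring 2.52 Å at the transition state. The forecast of 2.48 Å for C7-Br2 proved 0.04 Å too short. How much of that bond remains at the saddle point? The answer is a C7-Br2 bond order of 0.50.

What has to be known about the bond that forms? The same picture carries an N4-C7 bond order of 0.27. For its length, the calculation finds N4-C7 at 1.52 Å at the path's end, beside N4-C7 measuring 2.11 Å at the saddle. The guess of 2.13 Å for N4-C7 lay 0.02 Å too long. The potential mimics ωB97M-V/def2-TZVPD.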